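The step `[CH2:6]=[O+:9][O-:2].CC(C)C1([OH:8])CCCC1>>CC(C)C1([O:8][CH2:6][O:9][OH:2])CCCC1` requires C6-O8 and O2-H8 to form and O8-H8 to break. The step drawn here, read from left to right, is an addition of the O-H bond of a single water or alcohol molecule across a carbonyl oxide, computed in the gas phase. Partner A is `[CH2:6]=[O+:9][O-:2]`, which bears O2, C6 and O9, and partner B is `CC(C)C1([OH:8])CCCC1`, which bears H8 and O8. In partner A as drawn, the methylene carbon C6 is joined by a double bond to O9, which carries a formal positive charge, and O2 carries the formal negative charge. C6-O9 drops to a single bond in the product. The alcohol carbon of partner B belongs to a five-membered ring and also bears an isopropyl group. H8 has to pass from O8 to O2, and O8 has to attach to C6, all in the same step. This drawing leaves several questions open. How long are the three bonds at the saddle point, how far has each come, and which partner gives electrons?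

The optimised structure has C6-O8 at 2.00 Å and O2-H8 at 1.59 Å and O8-H8 at 1.04 Å at the transition state. How do the two bonds to H8 relate to each other? Along the path O2-H8 and O8-H8 change together. For any statement on bond change or charge, the charges are IAO charges and the bond orders are of Wiberg's kind, in the IAO basis, at B3LYP-D3(BJ)/def2-SVP. Which of the two new bonds has come further? At the transition state, C6-O8 is further along than O2-H8. Where does the saddle point lie between the two ends? The three forming and breaking bonds have made 20% of their change in bond order on average at the transition state, and the saddle point is early. Which atoms move in the motion across the saddle point? The structure has a single imaginary frequency of 260i cm-1. In that motion, C6-O8 makes up 50% of the stretching of the three forming and breaking bonds in the imaginary mode, and O2-H8 makes up 45% of the stretching of the three forming and breaking bonds in the imaginary mode. Which way does charge flow between the partners? Partner B has given up 0.10 e of charge at the transition state, and partner A has taken up 0.10 e of charge at the transition state.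

For the energies, unless the sentence names something else, read every energy as electronic energy at M06-2X/def2-TZVP on geometries from B3LYP-D3(BJ)/def2-SVP in the gas phase and every barrier as measured from the complex of the two partners. What does it cost to bend each partner into its saddle-point shape? The electronic distortion energy of partner A at B3LYP-D3(BJ)/def2-SVP in the gas phase, 12.5 kcal/mol, is larger than that of partner B, 4.2 kcal/mol. Set against this cost is an electronic interaction energy of -27.3 kcal/mol between the two distorted partners at the transition state at B3LYP-D3(BJ)/def2-SVP in the gas phase. How high is the step? The calculation gives a barrier that comes to 4.7 kcal/mol above the complex of the two partners, in electronic energy at M06-2X/def2-TZVP//B3LYP-D3(BJ)/def2-SVP in the gas phase. Where does the step end? Its end point comes with a reaction energy of -43.4 kcal/mol between the minima at the two ends of the path, in electronic energy at M06-2X/def2-TZVP//B3LYP-D3(BJ)/def2-SVP in the gas phase.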